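Which bonds have to be made and broken in `O=[N+]([O-])c1cccc(/[CH:6]=[CH:9]\[CH2:1][SiH3:3])c1>>O=[N+]([O-])c1cccc([C@@H:6]([CH:9]=[CH2:1])[SiH3:3])c1`, and how high is the barrier of this step?

Si3-C6 has to be made and Si3-C1 has to be broken. As drawn, from left to right, this step is a 1,3-silyl shift of an allylsilane.

The reactant `O=[N+]([O-])c1cccc(/[CH:6]=[CH:9]\[CH2:1][SiH3:3])c1` has a benzene ring with two substituents in a meta relation. One is a nitro group, drawn with a positively charged nitrogen and a negatively charged oxygen. The other is a chain of three carbons that ends in silicon. C6 is bonded directly to the ring and bears one hydrogen. A double bond joins it to C9, which also bears one hydrogen. This double bond is drawn Z, with the ring on C6 and C1 on C9 on the same side. C1 is a methylene carbon, with single bonds to C9 and to Si3. Si3 carries three hydrogens, and C1 is its one carbon partner. C1 and C6 are the two ends of the chain, with C9 between them, and C9 holds no bond to Si3 on either side of the arrow. In the same step, C1-C9 rises to a double bond and C9-C6 drops to a single bond. The nitro group and the ring keep all their bonds.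

The product `[CH2:1]=[CH:9][C@@H:6]([SiH3:3])c1cccc([N+](=O)[O-])c1` has two new features: the bond Si3-C6 and the double bond C1-C9, with C1 now a methylene end. C6 bears the silyl group, one hydrogen, the ring and C9. These four substituents differ, and C6 is a stereocentre, drawn as a single configuration.

Electronic energies in the gas phase, barriers from the reactant at its lowest located minimum; both levels on geometries from B3LYP-D3(BJ)/def2-SVP. The barrier of this step: 48.9 kcal/mol at B3LYP/def2-SVP; 48.0 kcal/mol at B3LYP-D3(BJ)/def2-SVP; the move, -0.9 kcal/mol. In its class, 138 steps computed alike, the same change comes to -1.6 kcal/mol in the median and to between -2.6 kcal/mol and -0.4 kcal/mol in eight of ten: this step lies inside that span. In eight of ten or more of these steps the class's median, added to the barrier at B3LYP/def2-SVP, gave the barrier at B3LYP-D3(BJ)/def2-SVP to within 1.2 kcal/mol: on a next step of the class computed alike allow for that much. On this step itself 48.9 kcal/mol with the median added gives 47.3 kcal/mol, 0.7 kcal/mol from the 48.0 kcal/mol at B3LYP-D3(BJ)/def2-SVP: within that allowance; with nothing added the two barriers lie 0.9 kcal/mol apart; this step is itself among the 138 steps counted.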